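Two bonds have to break in `COc1ccc([C:8]2=[CH:2][C@H:6](C)[O:4][C:3](=O)[CH2:5]2)cc1>>COc1ccc([C:8](/[CH:2]=[CH:6]\C)=[CH2:5])cc1.O=[C:3]=[O:4]`: C5-C3 and C6-O4. In their place, C5-C8 rises to a double bond, C2-C6 rises to a double bond and O4-C3 rises to a double bond, while C8-C2 drops to a single bond. The reactant is drawn with a six-membered ring, and that ring opens. The methoxyphenyl group stays on C8, the methyl group stays on C6, and C3 departs with O4 and its carbonyl oxygen as carbon dioxide. As drawn, from left to right, this step is a retro-hetero-Diels-Alder loss of carbon dioxide from a 3,6-dihydro-2-pyranone to a diene.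

If I wanted this diene from the ring compound, how high a barrier am I looking at? How much does that number depend on the level I pick? And what does the reaction energy come to at each level? The saddle point and the minima on both sides were optimised at B3LYP-D3(BJ)/def2-SVP in the gas phase, and each other level is a single point on those structures.

Barriers are counted from the reactant at its lowest located minimum; unless something else is named they are given in electronic energy, in the gas phase, at B3LYP-D3(BJ)/def2-SVP. Start with the level of the geometry itself. The step here has a barrier in electronic energy above the reactant at its lowest located minimum at B3LYP-D3(BJ)/def2-SVP in the gas phase that comes to 40.9 kcal/mol. The reaction as a whole carries a 7.3 kcal/mol reaction energy in electronic energy between the separate, relaxed molecules of the two sides at B3LYP-D3(BJ)/def2-SVP in the gas phase.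

Next, the basis set alone changes, and the level is B3LYP-D3(BJ)/6-31G(d). The step now has a barrier in electronic energy above the reactant at its lowest located minimum at B3LYP-D3(BJ)/6-31G(d)//B3LYP-D3(BJ)/def2-SVP in the gas phase that comes to 40.1 kcal/mol. The reaction as a whole comes with an 8.2 kcal/mol reaction energy in electronic energy between the separate, relaxed molecules of the two sides at B3LYP-D3(BJ)/6-31G(d)//B3LYP-D3(BJ)/def2-SVP in the gas phase. In electronic energy in the gas phase, the change from B3LYP-D3(BJ)/def2-SVP to B3LYP-D3(BJ)/6-31G(d)//B3LYP-D3(BJ)/def2-SVP moves the barrier, counted from the reactant at its lowest located minimum, by 0.8 kcal/mol, which counts as about the same.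

Then comes a different functional on the original basis set, PBE0-D3(BJ)/def2-SVP. For the ring opening the calculation has a barrier in electronic energy above the reactant at its lowest located minimum at PBE0-D3(BJ)/def2-SVP//B3LYP-D3(BJ)/def2-SVP in the gas phase that comes to 46.3 kcal/mol. The whole reaction carries a 14.1 kcal/mol reaction energy in electronic energy between the separate, relaxed molecules of the two sides at PBE0-D3(BJ)/def2-SVP//B3LYP-D3(BJ)/def2-SVP in the gas phase. In electronic energy in the gas phase, the change from B3LYP-D3(BJ)/def2-SVP to PBE0-D3(BJ)/def2-SVP//B3LYP-D3(BJ)/def2-SVP raises the barrier, counted from the reactant at its lowest located minimum, by 5.4 kcal/mol.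

Two levels share one basis set, M06-2X/6-311+G(d,p) and ωB97X-D/6-311+G(d,p), and I take them in turn. The first of the pair has a barrier in electronic energy above the reactant at its lowest located minimum at M06-2X/6-311+G(d,p)//B3LYP-D3(BJ)/def2-SVP in the gas phase that comes to 47.9 kcal/mol. For the whole reaction it has a 6.4 kcal/mol reaction energy in electronic energy between the separate, relaxed molecules of the two sides at M06-2X/6-311+G(d,p)//B3LYP-D3(BJ)/def2-SVP in the gas phase. In electronic energy in the gas phase, the change from B3LYP-D3(BJ)/def2-SVP to M06-2X/6-311+G(d,p)//B3LYP-D3(BJ)/def2-SVP raises the barrier, counted from the reactant at its lowest located minimum, by 7.0 kcal/mol.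

The second of the pair has a barrier in electronic energy above the reactant at its lowest located minimum at ωB97X-D/6-311+G(d,p)//B3LYP-D3(BJ)/def2-SVP in the gas phase that comes to 44.9 kcal/mol. Its figure for the whole reaction is a 4.8 kcal/mol reaction energy in electronic energy between the separate, relaxed molecules of the two sides at ωB97X-D/6-311+G(d,p)//B3LYP-D3(BJ)/def2-SVP in the gas phase. In electronic energy in the gas phase, the change from B3LYP-D3(BJ)/def2-SVP to ωB97X-D/6-311+G(d,p)//B3LYP-D3(BJ)/def2-SVP raises the barrier, counted from the reactant at its lowest located minimum, by 4.0 kcal/mol.

That leaves ωB97M-V/def2-TZVP, which has a basis set of its own. Here the ring opening has a barrier in electronic energy above the reactant at its lowest located minimum at ωB97M-V/def2-TZVP//B3LYP-D3(BJ)/def2-SVP in the gas phase that comes to 47.7 kcal/mol. The whole reaction comes with a 6.6 kcal/mol reaction energy in electronic energy between the separate, relaxed molecules of the two sides at ωB97M-V/def2-TZVP//B3LYP-D3(BJ)/def2-SVP in the gas phase. In electronic energy in the gas phase, the change from B3LYP-D3(BJ)/def2-SVP to ωB97M-V/def2-TZVP//B3LYP-D3(BJ)/def2-SVP raises the barrier, counted from the reactant at its lowest located minimum, by 6.9 kcal/mol.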